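For the step `CC[C:7](C)=[N+:5]=[N-:2].C[C:9]#[C:4]C(F)(F)F>>CC[C@@:7]1(C)[N:5]=[N:2][C:4](C(F)(F)F)=[C:9]1C`, how high is the barrier, where does the step stand among its class, and what allowance goes with a next step of that class? C7, the carbon end of the diazo compound, bears an ethyl group and a methyl group and is doubly bonded to N5. N5 carries the formal positive charge and the terminal nitrogen N2 the formal negative charge. In the alkyne, C9 bears a methyl group and C4 a trifluoromethyl group, and C9-C4 is the triple bond. The step drawn here, read from left to right, is a 1,3-dipolar cycloaddition of a diazo compound to an alkyne. Two bonds form: C7-C9 joins the alkyl-bearing carbon of the diazo compound to the methyl-bearing alkyne carbon, and N2-C4 joins the terminal nitrogen to the carbon with the trifluoromethyl group. C7-N5 drops to a single bond, and C9-C4 drops to a double bond. The product holds a new ring of five atoms, C7, N5, N2, C4 and C9, and carries no formal charges. C7 is now a stereocentre with four single bonds, and C4 and C9 are the two carbons of the ring's carbon-carbon double bond. Gas phase, electronic energies, barriers from the complex of the two partners; the geometries come from B3LYP-D3(BJ)/def2-SVP. The barrier of this step: 14.2 kcal/mol at M06-2X/def2-TZVP; 12.9 kcal/mol at ωB97M-V/def2-TZVP; the move, -1.3 kcal/mol. In its class the 54 steps computed alike have a median move of -1.5 kcal/mol; the middle eight tenths reach from -2.1 kcal/mol to -1.1 kcal/mol: this step lies inside that span. The barrier at ωB97M-V/def2-TZVP of a next step computed alike is estimated by its barrier at M06-2X/def2-TZVP with the class's median added, give or take 0.6 kcal/mol: in eight of ten cases or more a counted step stayed within the allowance. Before anything is added, this step's two barriers stand 1.3 kcal/mol apart; the sum with the median is 12.7 kcal/mol, 0.2 kcal/mol the distance left: within the allowance. This step belongs to the 54 steps counted.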